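`[Pd+:1](<-[P:2](C(C)(C)C)(C)C(C)(C)C)(<-[OH:3][B-:6](O)([c:4]1ccc(cc1)F)O)[c:5]1ncn(-c2ccc(N3C(O[C@@H](CNC(=O)C)C3)=O)cc2F)c1`

The bond that forms and the bond that breaks both sit on C4, in this step: `[Pd+:1](<-[P:2](C(C)(C)C)(C)C(C)(C)C)(<-[OH:3][B-:6](O)([c:4]1ccc(cc1)F)O)[c:5]1ncn(-c2ccc(N3C(O[C@@H](CNC(=O)C)C3)=O)cc2F)c1>>[Pd:1](<-[P:2](C(C)(C)C)(C(C)(C)C)C)(<-[OH:3][B:6](O)O)([c:5]1ncn(-c2c(F)cc(cc2)N2C(O[C@@H](CNC(C)=O)C2)=O)c1)[c:4]1ccc(F)cc1`. C4 leaves B6 for Pd1. What happens here is a transmetalation from boron to palladium. Palladium carries P2, O3 and C5, a carbon of the imidazole ring, and the nitrogen of that ring holds a fluorophenyl group bearing an oxazolidinone with an acetamidomethyl arm. B6 holds O3, a pair of hydroxyl groups and, through C4, the para-fluorophenyl ring. P2 belongs to di-tert-butylmethylphosphine. The drawing leaves it out, but C4 bridges B6 and Pd1 from the start. The origin of both energies and geometries is OrbMol v2 (a neural network potential).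

The forecaster read palladium as a cationic square-planar centre and took C4 to be already leaning into the site opposite P2, with the ring through Pd1, O3, B6 and C4 pre-organised, so little reorganisation seemed necessary. The anionic boron with its hydroxyl donors made the aryl group strongly nucleophilic, and although the para-fluorine trimmed that a little, the charge separation looked like a strong drive. The forecaster therefore expected a low barrier, paid for mainly by stretching C4-B6 before Pd1-C4 could compensate. The saddle point was pictured as early to central, with Pd1-C4 already near bonding and C4-B6 well stretched. The end form neutralised the charges, gained a strong palladium-aryl bond and released planar boric acid still held through O3, and although the aryl groups turning cis and O3 being a weak donor opposite C5 counted against this, the forecaster still called the step clearly exothermic in the gas phase.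

Now the calculation, starting with the two bonds on C4. Pd1-C4 passes from 2.35 Å at the start to 2.16 Å at the transition state and to 2.03 Å at the end. C4-B6 is 1.65 Å at the start and 1.99 Å at the saddle. Next come the oxygen bridge and the boron centre. At the start Pd1-O3 is 2.13 Å, at the transition state 2.15 Å. At the saddle point B6-O3 measures 1.48 Å; it is 1.55 Å at the start and 1.39 Å at the end. The sum of the three oxygen-boron-oxygen angles at B6 reads 342° at the transition state, against 329° at the start and 360° at the end. The phosphine gets its own line in my notes. Pd1-P2 is 2.27 Å at the start, 2.32 Å at the transition state and 2.41 Å at the end. Around Pd1, C4 faces P2 and O3 faces C5 at the saddle point. At the saddle point the angle P2-Pd1-C4 is 176°, at the end 179°.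

On to the energies. Numbers mean gas-phase electronic energy, measured from the starting minimum. The step faces a 12.9 kcal/mol barrier. The path started from one starting conformer. Counted from the start, the final form is 4.0 kcal/mol lower, which leaves a return barrier of 16.9 kcal/mol. The potential imitates ωB97M-V/def2-TZVPD.

Time to score the forecast. The guess of 9.0 kcal/mol for the barrier came out 3.9 kcal/mol too low. The guess for end minus start, -20.0 kcal/mol, turned out 16.0 kcal/mol too low. The guess of 2.20 Å for the forming bond at the saddle point ended up 0.04 Å too long. The guess of 1.90 Å for the breaking bond at the saddle point came out 0.09 Å too short. No further arrangement of the groups round palladium was computed.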